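I start at the reactant end, with two molecules side by side on the page. The step as drawn is `CCC/[C:8](C)=[S+:4]/[O-:1].FC[C:2]#[CH:9]>>CCC[C@@:8]1(C)[S:4][O:1][C:2](CF)=[CH:9]1`. The step drawn here, read from left to right, is a 1,3-dipolar cycloaddition of a sulfine (a thiocarbonyl oxide) to an alkyne. This sulfine has two forms, and this step starts from the one with the larger group on carbon across from the oxygen; its barrier and reaction energy count from that form alone.

I read the sulfine `CCC/[C:8](C)=[S+:4]/[O-:1]` atom by atom. C8 carries a methyl group and a propyl group and stands in a double bond to S4. S4 bears the formal positive charge. O1 sits on S4 and bears the formal negative charge. That gives me three atoms in a row: C8, S4, O1. The alkyne `[CH:9]#[C:2]CF` gives me two atoms. C2 carries the fluoromethyl group, C9 carries a hydrogen, and a triple bond joins them.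

Now the right side. I walk around the ring: C8, S4, O1, C2, C9, and back to C8. That is five atoms, so the new ring has five members. Two bonds are new, and I write them down: C8-C9 forms, and O1-C2 forms. C8-S4 drops to a single bond. C9-C2 is a triple bond on the left and a double bond on the right. The methyl and propyl groups stay on C8, and the fluoromethyl group stays on C2.

The drawing has told me what it can. Now I turn to the calculation. For the energies, here the level is B3LYP-D3(BJ)/def2-SVP in the gas phase, energies are told in electronic energy and a barrier is measured from the complex of the two partners, save where something else is named. For the bonds, the charges are IAO charges and the bond orders are of Wiberg's kind, in the IAO basis. Along the path the bonds change in one stage.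

I take the open questions in turn. How high is the barrier? The calculation finds a barrier of 18.1 kcal/mol above the complex of the two partners, in electronic energy at B3LYP-D3(BJ)/def2-SVP in the gas phase. Right beside it stands a barrier of 25.3 kcal/mol above the complex of the two partners, in electronic energy at ωB97M-V/def2-TZVP//B3LYP-D3(BJ)/def2-SVP in the gas phase.

Now I walk the path from the reactant end. Where does the transition state lie? The transition state comes at 35% of the stretch of the path in which the bonds change. At that place I look at C8-C9 and O1-C2. The point at 35% of the stretch of the path in which the bonds change has an electronic energy at B3LYP-D3(BJ)/def2-SVP in the gas phase of 18.1 kcal/mol above the complex of the two partners, with 2.14 Å for C8-C9 (bond order 0.37), 2.25 Å for O1-C2 (0.25). How far have C8-C9 and O1-C2 come at this place? The two forming bonds have made 30% of their change in bond order at the transition state, on average: by that measure (under 40% early, over 60% late) it is early; where it lies on the way, in per cent of the stretch, is another measure.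

I carry on along the path and keep my eye on C8, C9, O1 and C2. The point at 98% of the stretch of the path in which the bonds change has an electronic energy at B3LYP-D3(BJ)/def2-SVP in the gas phase of 36.0 kcal/mol below the complex of the two partners, with 1.57 Å for C8-C9 (bond order 0.97), 1.44 Å for O1-C2 (0.98). The point at 98% of that stretch is not the path's end: its energy stands 19.5 kcal/mol above the minimum at the product end of the path. The calculation gives a reaction energy of -55.5 kcal/mol between the minima at the two ends of the path, in electronic energy at B3LYP-D3(BJ)/def2-SVP in the gas phase. The def2-SVP basis is too small for the bonds of oxidised sulfur. On the same geometries the more reliable ωB97M-V/def2-TZVP gives this step a reaction energy of -46.4 kcal/mol.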